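`CC1=[N:6][CH:5](C)[CH2:9]CO1`

Start with what you can read off the drawing: C5 carries a methyl group and one hydrogen, H5, and its two ring neighbours are N6 and the methylene carbon C9. Here is the reaction: `CC1=[N:6][CH:5](C)[CH2:9]CO1>>CC(OC[CH3:9])=[N+:6]=[C-:5]C`. The class of this step gathers steps that start from one molecule, drawn from two public data sets and recomputed alike, in each of which, as here, a carbon-hydrogen bond forms, a carbon-carbon bond breaks, a carbon-hydrogen bond breaks and a carbon-nitrogen single bond becomes a double bond. The class takes in which changing bonds share an atom and leaves out all else in a structure; in size the members go up to 10 non-hydrogen atoms.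

What is the reactant? It is a six-membered ring of one oxygen, one nitrogen and four carbons. N6 is double-bonded to the ring carbon that bears a methyl group and the ring oxygen, and C9 reaches that oxygen through one further methylene carbon. Which bonds change? C5-C9 breaks, and that opens the ring. C5-H5 breaks as well, and C9-H5 forms, handing the hydrogen from C5 to C9. C5-N6 rises to a double bond. At the saddle point, three of the four named atoms form a ring, and the other lies outside it. And the product? It is an open chain in which C9 is the methyl end of a new ethoxy group, N6 bears two double bonds and a formal positive charge, and C5 bears its methyl group and a formal negative charge.

Counted from the minimum at the reactant end of the path: electronic energies, gas phase, geometries from B3LYP-D3(BJ)/def2-SVP throughout. At M06-2X/def2-TZVP this step's barrier is 84.2 kcal/mol, at ωB97M-V/def2-TZVP 84.8 kcal/mol: a move by +0.6 kcal/mol. Its class, 94 steps computed alike, has a median of -0.3 kcal/mol for that change, with eight of ten from -1.1 kcal/mol to +1.1 kcal/mol: this step lies inside that span. The class's median move is small, -0.3 kcal/mol, so it is the allowance that counts; take the barrier at M06-2X/def2-TZVP of a next step computed alike and add the median of its class; the barrier at ωB97M-V/def2-TZVP should lie within 1.4 kcal/mol of that: the sum lay that near in eight of ten or more of the steps counted. Left as it stands, this step's 84.2 kcal/mol at M06-2X/def2-TZVP lies 0.6 kcal/mol from its barrier at ωB97M-V/def2-TZVP; adding the median gives 83.9 kcal/mol and leaves 0.9 kcal/mol: within the allowance; on this step the median added makes the miss larger, not smaller. This step is one of the 94 steps counted.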